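In `C[CH:6]=[O:5].N/[CH:7]=[CH:9]\N>>C[C@@H:6]1[O:5][C@H:7](N)[C@@H:9]1N`, C6-C9 and O5-C7 are the bonds to be made, and C6-O5 and C9-C7 each drop to a single bond. In this step a carbon-carbon bond forms, a carbon-oxygen bond forms, a carbon-carbon double bond becomes a single bond and a carbon-oxygen double bond becomes a single bond; the steps of its class, steps that start from two molecules, taken from a public data set and computed anew, all share this pattern of bonds between the same elements. Of a structure only the changing bonds, and which of them have an atom in common, decide on membership; 10 non-hydrogen atoms is the largest member's size.

What are the two molecules? One is acetaldehyde, whose carbonyl carbon C6 carries a methyl group and a hydrogen and holds O5 by a double bond. The other is an ethene with an amino group and a hydrogen on each of its carbons, C7 and C9, and the two amino groups are drawn cis across the double bond.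

Which atoms pair up? The carbonyl carbon C6 joins C9, and the carbonyl oxygen O5 joins C7. At the saddle point, the reacting atoms form a ring of four atoms.

What is new in the product? The two new bonds close a four-membered ring of one oxygen and three carbons. In it, O5 bears C6 and C7, C6 keeps its methyl group and hydrogen beside O5 and C9, and C7 and C9 stand as neighbours, each with its amino group and hydrogen. All three ring carbons are drawn as stereocentres.

Both barriers are electronic energies in the gas phase, counted from the separated molecules, on geometries from B3LYP-D3(BJ)/def2-SVP.

From B3LYP-D3(BJ)/def2-SVP to ωB97M-V/def2-TZVP this step's barrier goes from 26.7 kcal/mol to 27.6 kcal/mol: by +0.9 kcal/mol. Over 193 steps of the class, computed alike, that change has a median of +1.0 kcal/mol; its middle eight tenths run from -0.5 kcal/mol to +3.1 kcal/mol: this step lies inside that span. A median move of +1.0 kcal/mol is less than the scatter around it: the allowance counts for more than the median; for a next step computed alike expect the barrier at ωB97M-V/def2-TZVP within 2.1 kcal/mol of its barrier at B3LYP-D3(BJ)/def2-SVP plus the class's median: of the steps counted, eight of ten or more bear that out. If nothing is added, this step's barrier at B3LYP-D3(BJ)/def2-SVP is 0.9 kcal/mol off the one at ωB97M-V/def2-TZVP; with the median added the sum reads 27.7 kcal/mol and misses by 0.1 kcal/mol: within the allowance. This step is itself among the 193 steps counted.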